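Bonds first, then the rest, and here is the step: `[Rh+2:1]<-1<-2<-3<-4(<-[c]5(C)[c-]4(C)[c]1([c]3(C)[c]25C)C)([O:6]C(=[O:3])C)<-[n:2]1c2CCSCc2c(O)nc1-c1nccc[cH:4]1>>[Rh+2:1]<-1<-2<-3<-45(<-[O:6]=C([OH:3])C)(<-[n:2]6c7CCSCc7c(O)nc6-c6nccc[c:4]65)<-[c]5(C)[c]1([c-]4(C)[c]2(C)[c]35C)C`. As drawn, Rh1-C4 and H4-O3 form, and C4-H4 breaks. What happens here is a carbon-hydrogen cleavage at rhodium in which a bound carboxylate takes the hydrogen. The ligands on Rh1 at the start include pentamethylcyclopentadienyl and acetate. The acetate sits on the metal through O6, with its carbonyl oxygen O3 hanging free, and the pyrimidine nitrogen N2 holds the substrate on Rh1. The energies and structures are those of OrbMol v2, a neural network potential. At the start C4 is within reach of Rh1, a contact that is not drawn. C4 belongs to the pyridine ring, on the carbon next to the link between pyridine and pyrimidine, and it carries H4. The pyrimidine also bears a hydroxyl group and a fused saturated ring with a sulfur atom, and that ring lies beside N2. This is a single step of the cycle, from a complex taken as already formed. The whole is a cation with one charge, computed without a counterion.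

Given a note on the starting form, the drawing and the kind of step, and no number, the forecaster judged the start well set up: acetate held through O6 left O3 free as an internal base, N2 anchored the substrate, and C4 already touched Rh1. Little reorganisation seemed needed, with no acetate arm to release, and the barrier looked modest, mainly the cost of rotating the pyridine ring toward coplanarity and moving H4 across to O3. The cationic metal centre and the electron-poor pyridine ring, which made H4 fairly acidic, both seemed to favour the transfer. Against that, the forecaster weighed the electron-rich pentamethylcyclopentadienyl ring and the crowding from the saturated sulfur ring beside N2, which hindered planarisation of the forming metallacycle. The end looked only mildly downhill: a strong metal-aryl bond and a chelate were gained, but neutral acetic acid, held through its carbonyl oxygen, was a weaker ligand than anionic acetate, and the gas-phase cation lost some charge stabilisation. The saddle point was pictured as fairly concerted, with the metal-carbon bond almost formed, given that C4 started near Rh1, and with C4-H4 clearly stretched but unbroken and H4 shared with O3.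

Now for what the calculation found, starting with the geometry. Rh1-C4 goes from 2.63 Å at the outset to 2.23 Å at the top and to 2.04 Å at the finish. The guess for Rh1-C4 at the saddle, 2.19 Å, was 0.04 Å too short. C4-H4 is 1.09 Å at the outset and 1.32 Å at the top. The forecast of 1.33 Å for C4-H4 at the saddle proved 0.01 Å too long. At the top H4-O3 is 1.33 Å, at the finish 0.98 Å, and at the top the angle C4-H4-O3 comes to 165°. At the finish the acetic acid stays on Rh1 through O6, now its carbonyl oxygen, and O3 carries the former H4. Next, the two anchors on the metal. Rh1-N2 reads 2.13 Å at the top, against 2.14 Å at the outset and 2.12 Å at the finish, and at the top Rh1-O6 reads 2.11 Å; it is 2.05 Å at the outset and 2.18 Å at the finish. The new ring holds Rh1, N2, the two linking carbons and C4. The angle O6-Rh1-C4 measures 100° at the top, and the angle N2-Rh1-C4 moves from 77° at the top to 79° at the finish.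

Now the energies. OrbMol v2 aims to copy ωB97M-V/def2-TZVPD, and a small network trained at that level on similar steps corrected the electronic energies. The electronic energies contain no zero-point energy, while a hydrogen moves in this step. Gas-phase electronic energy is meant, counted from the first minimum. The path climbs over a 6.7 kcal/mol barrier. The barrier rests on a single initial conformer. The barrier is counted from the form with a free carboxylate arm, not from the chelate. On the barrier the forecaster said 10.0 kcal/mol, which is 3.3 kcal/mol too high. The end lies 8.8 kcal/mol below the start, and the forecast of -5.0 kcal/mol for the end minus the start came out 3.8 kcal/mol too high. The profile also holds a return barrier of 15.5 kcal/mol.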